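I start at the reactant end of the path, with every bond as drawn. The reaction in front of me is `COc1ccc([C:11]2=[CH:7][C@@H:9]3[CH:5]=[CH:10][C@H:6]2[C:8](=O)[O:4]3)cc1>>O=[C:8]=[O:4].COc1ccc(-[c:11]2[cH:6][cH:10][cH:5][cH:9][cH:7]2)cc1`. As drawn, from left to right, this step is a retro-Diels-Alder loss of carbon dioxide from the bicyclic adduct of a 2-pyrone and an alkyne.

I read the reactant atom by atom. C6 and C9 are the bridgeheads, and each bears one hydrogen. Three bridges join them, each two atoms long. One bridge is C11 and C7, with a drawn double bond between them. Another is C10 and C5, also with a drawn double bond. The remaining bridge is C8 and O4. C8 carries a carbonyl oxygen and O4 is bonded to it, so this bridge is an ester group. C11 bears the benzene ring with the methoxy group.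

Now the carbon ring. C6, C11, C7, C9, C5 and C10 close a six-membered ring. One molecule stands left of the arrow and two stand right of it. On the right, these same six atoms are a benzene ring, and C11 still bears the ring with the methoxy group. C8 and O4 leave as carbon dioxide, and C8 keeps both its oxygens. Two bonds must break for that: C6-C8 and C9-O4. Each of them starts at a bridgehead and ends on the leaving pair. Those are the two bonds I follow.

I fix my terms now. Barriers are counted from the minimum at the reactant end of the path; unless something else is named they are given in electronic energy, in the gas phase, at B3LYP-D3(BJ)/def2-SVP. The charges are IAO charges and the bond orders are of Wiberg's kind, in the IAO basis.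

Where does the transition state lie? The transition state comes at 33% of the stretch of the path in which the bonds change. I put my eye on C6-C8 and C9-O4 there. At 33% of the stretch of the path in which the bonds change the electronic energy at B3LYP-D3(BJ)/def2-SVP in the gas phase is 12.7 kcal/mol above the minimum at the reactant end of the path, with C6-C8 at 1.70 Å (bond order 0.70), C9-O4 at 1.94 Å (0.45).

How high is the barrier? The calculation finds a barrier in electronic energy above the minimum at the reactant end of the path at B3LYP-D3(BJ)/def2-SVP in the gas phase that comes to 12.7 kcal/mol. It also gives a barrier in electronic energy above the minimum at the reactant end of the path at ωB97M-V/def2-TZVP//B3LYP-D3(BJ)/def2-SVP in the gas phase that comes to 17.7 kcal/mol.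

How far have C6-C8 and C9-O4 come at the saddle point? The two breaking bonds have made 37% of their change in bond order at the transition state, on average: by that measure (under 40% early, over 60% late) it is early; where it lies on the way, in per cent of the stretch, is another measure. Which of the two has gone further there? At the transition state, C9-O4 is further along than C6-C8.

Do the two bonds change together or one after the other? Along the path C6-C8 lags behind C9-O4. Where is each of them half changed? C9-O4 is half changed at 34% of the stretch of the path in which the bonds change, and C6-C8 is half changed at 53% of that stretch. The path has a single stage.

I look again at C6-C8 and C9-O4, with C8 and O4 on their way out of the ring. At 77% of the stretch of the path in which the bonds change the electronic energy at B3LYP-D3(BJ)/def2-SVP in the gas phase is 10.9 kcal/mol below the minimum at the reactant end of the path, with C6-C8 at 2.13 Å (bond order 0.20), C9-O4 at 2.28 Å (0.06). At 77% of that stretch the path is not yet at its end: the energy there lies 41.4 kcal/mol above the minimum at the product end of the path. The step has a -52.3 kcal/mol reaction energy in electronic energy between the minima at the two ends of the path at B3LYP-D3(BJ)/def2-SVP in the gas phase.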